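Let us begin with what the forecaster has in front of it: the drawn structures and the list of bonds that change, and no number from any calculation. We write the step on the board: `c12c([C@H]3[CH2:7][C@@H:6](C(C4CC[C@H]([C@@](C1)(C=43)C)C)(C)C)[O:2][C:9](C)=[O:5])[nH]c1ccccc12>>[C:9](=[O:2])(C)[OH:5].C1C[C@@H](C)[C@@]2(C)Cc3c([nH]c4ccccc43)[C@H]3[CH:7]=[CH:6]C(C)(C1=C23)C`. The reaction is a loss of acetic acid from an acetate. Reading the left side, C6 carries O2, O2 is bonded to the carbonyl carbon C9, and C9 carries O5 as its carbonyl oxygen. Next to C6 stands C7, which bears H7. On the right side, the former H7 is bonded to O5 in the acetic acid, C9-O5 has dropped to a single bond, C9-O2 has risen to a double bond, and C6 and C7 are joined by a double bond. One bond forms, O5-H7, and two break, O2-C6 and C7-H7.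

What can one reason from that alone? The forecaster pictured O5 reaching across to take H7 from C7 as O2-C6 breaks. The forecaster reasoned that cleavage at C6 should outrun the hydrogen transfer. It reasoned that C6 should then carry noticeable positive charge. The forecaster judged that a secondary centre should stabilise that charge moderately. The neighbouring quaternary carbon should add some electron donation. It thought that the tetrasubstituted alkene and the fused indole framework would stiffen the ring, so reaching the eclipsed arrangement would cost some energy. The hydrogens on C7 should not be especially acidic. It assumed that the entropy change should be small, so the free energy barrier should stay close to the electronic one. From these points the forecaster inferred its value for the barrier. For the transition state the forecaster expected O2-C6 to be greatly stretched. It expected H7 to be shared between C7 and O5 and well bound to O5.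

We now leave the forecast and turn to the calculation. The energies and coordinates were taken from the neural network potential OrbMol v2. The potential mimics ωB97M-V with def2-TZVPD. The electronic energies were corrected by a small network trained on related steps at the potential's target DFT level. For everything that comes next, values are gas-phase free energy (298 K and 1 atm, low modes treated after Grimme), counted from the minimum on the reactant side.

Now the barrier. The computation returns a barrier that comes to 36.1 kcal/mol. The blind guess of 43.0 kcal/mol for the barrier turned out 6.9 kcal/mol too high. For the step as a whole we write down a -1.1 kcal/mol reaction energy between the two end minima, where the products stay together as one complex. A single starting conformer lies behind the barrier.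

Let us look at the bonds themselves. Here Wiberg bond orders stem from GFN2-xTB. Around C9 we read a C9-O5 bond order of 1.40 in the transition state and a C9-O2 bond order of 1.51. In the ring we find a C6-C7 bond order of 1.38.

Our attention moves to the breaking carbon-oxygen bond, which shows an O2-C6 bond order of 0.23. Its lengths are O2-C6 measuring 1.46 Å at the reactant end of the path and O2-C6 measuring 2.13 Å at the transition state. The forecast of 2.12 Å for O2-C6 lay 0.01 Å too short.

The hydrogen remains on the board. On the carbon side we have C7-H7 measuring 1.09 Å at the reactant end and C7-H7 measuring 1.27 Å in the transition state. The bond orders around H7 are a C7-H7 bond order of 0.50 and an O5-H7 bond order of 0.31. On the oxygen side the computation shows O5-H7 of length 0.98 Å at the product end and O5-H7 measuring 1.36 Å at the saddle. The guess of 1.25 Å for O5-H7 proved 0.11 Å too short. Thermal terms come from the uncorrected potential.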